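On seeing `C[C:9](C[CH2:2][C:3](C)(N)[NH2:8])=[CH2:7]`, the forecaster thought of a fragmentation around a six-membered array of reacting atoms. What do the drawn structures themselves say? In the reactant H8 is bonded to N8, N8 to C3, and C3 to C2, while C9 and C7 share a double bond. In the products, `[H]/[N:8]=[C:3](\C)N` and `C[C:9]1([CH3:7])C[CH2:2]1`, the former H8 is bonded to C7 and C2 is bonded to C9. Two bonds form and two bonds break. N8-H8 breaks and C3-C2 breaks. C7-H8 forms and C2-C9 forms, which closes a three-membered ring.

How high would the barrier be? The forecaster reasoned that a weakly acidic amine hydrogen would have to be handed to an unactivated alkene carbon. It reasoned that C2 would undergo substitution in an awkward geometry, since C9 and C2 were thought to be only one carbon apart. The forecaster judged two features to be helpful: a tertiary cation was expected to develop at C9, and the two nitrogen atoms on C3 were expected to push the C3-C2 bond out. The forecaster concluded that the barrier should be that of other fragmentations that form a cyclopropane.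

What of the geometry? The forecaster pictured C3-C2 as substantially stretched, with C2 expected to swing toward C9. The forecaster argued that an energy-consuming step with advanced cleavage should have a late transition state.

The RGD1 data set gives the saddle point and the energies: electronic energies at B3LYP-D3/TZVP in the gas phase, each side as the set optimised it, each molecule on its own. Ours, on the set's geometries, are the bond orders (Wiberg, IAO basis) and the IAO charges, at B3LYP-D3(BJ)/def2-SVP. The set assigned the saddle point to this reaction with a trained classifier, and it reports no path followed from it at a DFT level.

What has to be known about the breaking carbon-carbon bond is its length. The optimised saddle point has C3-C2 measuring 2.58 Å at the transition state. On that distance, the forecast of 2.20 Å for C3-C2 is 0.38 Å shorter than the calculated value. The next question is where the ring-closing contact stands, and the same structure shows C2-C9 measuring 2.01 Å. The forecast of 1.90 Å for C2-C9 is 0.11 Å shorter than the calculated value and counts as a hit.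

Where is the hydrogen? The geometry places it with N8-H8 measuring 1.15 Å and C7-H8 measuring 1.61 Å.

Lengths alone do not tell how much bonding each contact carries. For the two breaking bonds, the bond order of N8-H8 at the transition state, 0.63, is larger than that of C3-C2, 0.26. For the two forming bonds, the bond order of C7-H8 at the transition state, 0.26, is smaller than that of C2-C9, 0.46. The two bonds that only change their order appear with a bond order of 1.34 for C3-N8 at the transition state and a bond order of 1.39 for C9-C7.

How far has each bond come, counted as a share of its own change? On the carbon skeleton, C3-C2 stands at 73% of its change in bond order, and C2-C9 stands at 47% of its change in bond order. For the hydrogen, N8-H8 stands at 32% of its change in bond order, and C7-H8 stands at 27% of its change in bond order. Set against each other, at the transition state, C2-C9 is less advanced than C3-C2, and at the transition state, C2-C9 is further along than N8-H8. On average the four forming and breaking bonds stand at 45% of their change in bond order at the transition state. As to the look of the saddle point, the blind forecast that the transition state would be late does not hold: the saddle point is central.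

What remains are the energies. Between the two sides the data set finds a reaction energy of 8.2 kcal/mol. For the back reaction there is a 63.0 kcal/mol reverse barrier above the separate products. In the forward direction the calculation gives a barrier of 71.2 kcal/mol above the reactant. Here the blind forecast of 82.0 kcal/mol for the barrier lies 10.8 kcal/mol over the calculated value.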